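`[CH2:7]=[N+:4]=[N-:3].COC(=O)c1ccc([C:5]#[C:2]C)cc1`

The ring to watch at the saddle point has five atoms, C7, N4, N3, C5 and C2, and they belong to this step: `[CH2:7]=[N+:4]=[N-:3].COC(=O)c1ccc([C:5]#[C:2]C)cc1>>COC(=O)c1ccc([C:5]2=[C:2](C)[CH2:7][N:4]=[N:3]2)cc1`. On the left, the methylene carbon C7 of the diazo compound is double-bonded to N4, and N4 is double-bonded to the terminal nitrogen N3. On the right stands an alkyne: C2 carries a methyl group, and C5 carries a benzene ring bearing an ester group. Reading across the arrow, two bonds form, C7-C2 and N3-C5. C7-N4 drops to a single bond, and C2-C5 goes from a triple to a double bond. The step drawn here, read from left to right, is a 1,3-dipolar cycloaddition of a diazo compound to an alkyne.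

I plan reactions and do not compute them, and before a barrier goes into a plan I want to see how it reads at several levels. The saddle point and the minima on both sides were optimised at B3LYP-D3(BJ)/def2-SVP; every other level here is a single point on those structures. How high is the barrier at that level? How large is the reaction energy? How far do the two numbers differ from one level to the next?

Before any number, the convention: unless something else is named, an energy here is an electronic energy at B3LYP-D3(BJ)/def2-SVP in the gas phase and a barrier is counted from the separated molecules. For this step the calculation finds a barrier that comes to 14.8 kcal/mol above the separated molecules, in electronic energy at B3LYP-D3(BJ)/def2-SVP in the gas phase. From reactants to product, the same level brings a -52.7 kcal/mol reaction energy between the separate, relaxed molecules of the two sides, in electronic energy at B3LYP-D3(BJ)/def2-SVP in the gas phase.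

Now the single points, one functional after another. The first of them gives a barrier that comes to 20.8 kcal/mol above the separated molecules, in electronic energy at B3LYP/def2-SVP//B3LYP-D3(BJ)/def2-SVP in the gas phase. For the whole step it has a -45.8 kcal/mol reaction energy between the separate, relaxed molecules of the two sides, in electronic energy at B3LYP/def2-SVP//B3LYP-D3(BJ)/def2-SVP in the gas phase. Set against B3LYP-D3(BJ)/def2-SVP, B3LYP/def2-SVP//B3LYP-D3(BJ)/def2-SVP raises the barrier, counted from the separated molecules, by 6.0 kcal/mol; both barriers are in electronic energy in the gas phase.

Next in line is a barrier that comes to 18.2 kcal/mol above the separated molecules, in electronic energy at ωB97X-D/def2-SVP//B3LYP-D3(BJ)/def2-SVP in the gas phase. Its figure for the whole step is a -58.6 kcal/mol reaction energy between the separate, relaxed molecules of the two sides, in electronic energy at ωB97X-D/def2-SVP//B3LYP-D3(BJ)/def2-SVP in the gas phase. Set against B3LYP-D3(BJ)/def2-SVP, ωB97X-D/def2-SVP//B3LYP-D3(BJ)/def2-SVP raises the barrier, counted from the separated molecules, by 3.4 kcal/mol; both barriers are in electronic energy in the gas phase.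

Keeping that functional and changing the basis set brings a barrier that comes to 20.2 kcal/mol above the separated molecules, in electronic energy at ωB97X-D/def2-TZVP//B3LYP-D3(BJ)/def2-SVP in the gas phase. Reactants to product, this single point has a -53.7 kcal/mol reaction energy between the separate, relaxed molecules of the two sides, in electronic energy at ωB97X-D/def2-TZVP//B3LYP-D3(BJ)/def2-SVP in the gas phase. Set against B3LYP-D3(BJ)/def2-SVP, ωB97X-D/def2-TZVP//B3LYP-D3(BJ)/def2-SVP raises the barrier, counted from the separated molecules, by 5.4 kcal/mol; both barriers are in electronic energy in the gas phase.

A new functional on that basis set gives a barrier that comes to 19.8 kcal/mol above the separated molecules, in electronic energy at M06-2X/def2-TZVP//B3LYP-D3(BJ)/def2-SVP in the gas phase. Beside it stands a -50.1 kcal/mol reaction energy between the separate, relaxed molecules of the two sides, in electronic energy at M06-2X/def2-TZVP//B3LYP-D3(BJ)/def2-SVP in the gas phase. Set against B3LYP-D3(BJ)/def2-SVP, M06-2X/def2-TZVP//B3LYP-D3(BJ)/def2-SVP raises the barrier, counted from the separated molecules, by 5.0 kcal/mol; both barriers are in electronic energy in the gas phase.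

The final single point gives a barrier that comes to 18.6 kcal/mol above the separated molecules, in electronic energy at ωB97M-V/def2-TZVP//B3LYP-D3(BJ)/def2-SVP in the gas phase. For the whole step it has a -55.1 kcal/mol reaction energy between the separate, relaxed molecules of the two sides, in electronic energy at ωB97M-V/def2-TZVP//B3LYP-D3(BJ)/def2-SVP in the gas phase. Set against B3LYP-D3(BJ)/def2-SVP, ωB97M-V/def2-TZVP//B3LYP-D3(BJ)/def2-SVP raises the barrier, counted from the separated molecules, by 3.8 kcal/mol; both barriers are in electronic energy in the gas phase.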